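What do the structures themselves say, with no energy yet in view? The step as drawn is `C[Se@:6](=[O:3])[C@:4]1(C2CCCC2)CC[CH2:8]1>>C[Se:6][OH:3].C1CCC([C:4]2=[CH:8]CC2)C1`. Se6 carries a methyl group and the oxygen O3, and it is bonded to C4. C4 belongs to a cyclobutane ring and also bears a cyclopentyl group. One ring neighbour of C4, the methylene carbon C8, holds H8. What must change? H8-O3 forms and H8-C8 breaks. C4-Se6 breaks as well, Se6-O3 drops to a single bond, and C8-C4 rises to a double bond. That leaves a cyclobutene ring with the cyclopentyl group on C4, and a separate small molecule made of the methyl group, selenium, oxygen and H8.

The step drawn here, read from left to right, is a selenoxide syn elimination.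

Where do the geometries come from? The saddle point and the minima on both sides were optimised at B3LYP-D3(BJ)/def2-SVP in gas phase, and every other level here is a single point on those geometries. Two questions stay open. How far does the barrier differ from level to level, and how high is it at each one?

One convention comes first: energies are given in electronic energy at B3LYP-D3(BJ)/def2-SVP in the gas phase and a barrier is counted from the reactant at its lowest located minimum, unless something else is named.

Which shift comes with a second basis set on the same functional? From B3LYP-D3(BJ)/def2-SVP to B3LYP-D3(BJ)/6-31G(d)//B3LYP-D3(BJ)/def2-SVP the barrier, counted from the reactant at its lowest located minimum, rises by 2.2 kcal/mol; both barriers are in electronic energy in the gas phase. And with another functional and another basis set at once? From B3LYP-D3(BJ)/def2-SVP to PBE0-D3(BJ)/def2-TZVP//B3LYP-D3(BJ)/def2-SVP the barrier, counted from the reactant at its lowest located minimum, rises by 4.1 kcal/mol; both barriers are in electronic energy in the gas phase.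

With the shifts in hand, what are the barriers themselves? Keeping the structures of the saddle point and of the minima on both sides as B3LYP-D3(BJ)/def2-SVP gave them, the barrier in electronic energy above the reactant at its lowest located minimum in the gas phase is 20.2 kcal/mol at B3LYP-D3(BJ)/def2-SVP, 22.4 kcal/mol at B3LYP-D3(BJ)/6-31G(d) and 24.3 kcal/mol at PBE0-D3(BJ)/def2-TZVP.

One more question remains for a careful reader: what separates the two sides of the step? At the geometry's own level the calculation puts this at a reaction energy of 7.4 kcal/mol between the separate, relaxed molecules of the two sides, in electronic energy at B3LYP-D3(BJ)/def2-SVP in the gas phase. The single point with the second basis set brings a reaction energy of 9.9 kcal/mol between the separate, relaxed molecules of the two sides, in electronic energy at B3LYP-D3(BJ)/6-31G(d)//B3LYP-D3(BJ)/def2-SVP in the gas phase. The remaining level brings a reaction energy of 10.7 kcal/mol between the separate, relaxed molecules of the two sides, in electronic energy at PBE0-D3(BJ)/def2-TZVP//B3LYP-D3(BJ)/def2-SVP in the gas phase.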